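In `[N-:3]=[N+:7]=[O:4].O=C1C=CC(=O)N1C[CH:1]=[CH2:8]>>O=C1C=CC(=O)N1C[C@H:1]1[O:4][N:7]=[N:3][CH2:8]1` the new bonds are O4-C1 and N3-C8. As drawn, from left to right, this step is a 1,3-dipolar cycloaddition of nitrous oxide to an alkene. Nitrous oxide brings a chain of three atoms: N3 at one end with a formal negative charge, N7 in the middle with a formal positive charge, and O4 at the other end, drawn with a double bond to N7. The alkene is an allyl group on the ring nitrogen of a maleimide, and two carbonyl groups flank that nitrogen in its five-membered ring. C8 is the terminal methylene of the alkene. C1 is the inner alkene carbon, with one hydrogen and the methylene that leads to the imide nitrogen. O4-N7 drops to a single bond, and C1-C8 drops to a single bond. The product holds a new five-membered ring of C1, O4, N7, N3 and C8. In it C1 bears O4 and is a stereocentre as drawn, C8 is a methylene bonded to N3, and N3 and N7 carry no formal charge. Electronic energies in the gas phase, barriers from the separated molecules; both levels on geometries from B3LYP-D3(BJ)/def2-SVP. This step's barrier reads 30.2 kcal/mol at M06-2X/def2-TZVP and 27.3 kcal/mol at ωB97M-V/def2-TZVP, a move by -2.9 kcal/mol. The median move among 284 steps of its class computed alike is -2.9 kcal/mol; the middle eight tenths reach from -3.3 kcal/mol to -2.6 kcal/mol: this step lies inside that span. Take what M06-2X/def2-TZVP gives for the barrier of a next step computed alike, add the class's median, and the result estimates the ωB97M-V/def2-TZVP barrier within an allowance of 0.4 kcal/mol: eight of ten or more of the counted steps lay inside. Left as they are, this step's two barriers are 2.9 kcal/mol apart; the median puts the sum at 27.3 kcal/mol, a distance of 0.0 kcal/mol: within the allowance. The 284 steps counted include this step.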